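Look with me at this ring, and start from its substituents: `C[C:6]1=[C:3](F)[CH2:9][N:4]=[N:1][CH2:8]1`. C6 carries the methyl group and C3 carries the fluorine, and those two carbons share the ring's one carbon-carbon double bond. Next to C3 stands the methylene group C9; next to C6 stands the methylene group C8. Between those two methylene groups you find N4 and N1, joined to each other by a double bond. Go round and count: C6, C3, C9, N4, N1, C8, a ring of six atoms. Notice that the two halves differ as drawn: C9 has the fluorine-bearing carbon as its neighbour, C8 the methyl-bearing one.

Now the reaction as drawn: `C[C:6]1=[C:3](F)[CH2:9][N:4]=[N:1][CH2:8]1>>C[C:6]([C:3](F)=[CH2:9])=[CH2:8].[N:4]#[N:1]`. What do you see leaving? The two nitrogens, as `[N:4]#[N:1]`. Which bonds must go for that? C9-N4 and C8-N1 break, two bonds, one on each side of the nitrogen pair. And what stays behind? You are left with `[CH2:8]=[C:6](C)[C:3](=[CH2:9])F`, an open chain of four carbons, C9, C3, C6 and C8, with the methyl group still on C6 and the fluorine still on C3. Look at where the double bonds stand now. The ring had one between C3 and C6; the chain has one between C9 and C3 and another between C6 and C8, with C9 and C8 as methylene ends. The nitrogens, doubly bonded in the ring, are triply bonded in the product. Does a hydrogen shift anywhere? No: each methylene group keeps both its hydrogens. Does any new bond join atoms that were apart? No: every bond in the products joins atoms that were already neighbours in the ring.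

How high is the saddle point on the way there?

Each number in a solvent rests on single points at the gas-phase geometries, in electronic energy at B3LYP-D3(BJ)/def2-SVP, and is set against the gas phase; the barrier is counted from the minimum at the reactant end of the path; up to 0.5 kcal/mol counts as about the same. The calculation finds a barrier of 10.7 kcal/mol in the gas phase for this step. In the conductor-like model acetonitrile raises the barrier by 1.8 kcal/mol and toluene raises it by 1.0 kcal/mol. In SMD acetonitrile raises the barrier by 2.6 kcal/mol and toluene raises it by 1.6 kcal/mol. Between the conductor-like model and SMD the barrier differs most for acetonitrile: by 0.8 kcal/mol, SMD's being the higher. The charges are IAO charges. The labelled atoms are the carbons C3, C6, C8 and C9 and the nitrogens N1 and N4: C9-N4 and C8-N1 break, C9-C3 and C6-C8 rise to double bonds, C3-C6 drops to a single bond and N1-N4 rises to a triple bond. At the transition state the labelled atoms bear about as much charge, signs aside, as at the reactant end of the path. In every 100 steps computed alike whose labelled atoms bear about as much charge, signs aside, at the transition state, acetonitrile in the conductor-like model lowers the barrier in 51, raises it in 16 and leaves it about the same in 33: this step belongs to the 16 with the higher barrier; in SMD acetonitrile raises this step's barrier.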